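`CC[N+:4](=[CH2:6])[O-:3].O=C1OC[CH:8]=[CH:1]1>>CC[N:4]1[CH2:6][C@@H:1]2C(=O)OC[C@@H:8]2[O:3]1`

`C1CC1[N+:4](=[CH2:6])[O-:3].O=C1OC[CH:8]=[CH:1]1>>O=C1OC[C@@H:8]2[O:3][N:4](C3CC3)[CH2:6][C@H:1]12`

The two reactions drawn here belong to one class: read from left to right, each is a 1,3-dipolar cycloaddition of a nitrone to an alkene.

The ethyl member and the cyclopropyl member differ in one group: the substituent on N4 of the nitrone is an ethyl group in the ethyl member and a cyclopropyl group in the cyclopropyl member. Each nitrone has a methylene carbon, C6, double-bonded to N4, and an oxygen, O3, single-bonded to N4; N4 bears the formal positive charge and O3 the formal negative charge. The alkene partner in both members is `O=C1[CH:1]=[CH:8]CO1`, a five-membered unsaturated lactone whose ring double bond joins C1 and C8. C1 is bonded to the carbonyl carbon and C8 to the ring methylene carbon. Two bonds form, C6-C1 and O3-C8, and no bond breaks. C6-N4 drops to a single bond, and C1-C8 drops to a single bond. The changed group is bonded to N4, which forms no new bond and stands between C6 and O3, the two nitrone atoms that do. Each product is bicyclic and carries no formal charges: O3, N4, C6, C1 and C8 make up a new five-membered isoxazolidine ring, fused to the lactone ring along C1-C8. N4 keeps its ethyl or cyclopropyl group.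

At 1.0 kcal/mol or less a gap counts as too close to call; electronic energy and the level B3LYP-D3(BJ)/def2-SVP apply to every barrier here; the geometries come from the gas phase for both media; a barrier means, for both members, the height above the separated molecules. The members are compared by their endo transition states, and the exo ones are left out.

In the gas phase one finds a barrier of 3.6 kcal/mol for the ethyl member and of 5.8 kcal/mol for the cyclopropyl member: the two lie 2.2 kcal/mol apart, and the ethyl member has the lower barrier.

The barriers in a conductor-like polarizable continuum model of toluene are 5.9 kcal/mol for the ethyl member and 7.6 kcal/mol for the cyclopropyl member: the ethyl member has the lower barrier, by 1.7 kcal/mol.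

With the change of medium the ethyl member's barrier moves by +2.3 kcal/mol and the cyclopropyl member's by +1.8 kcal/mol: the gap (the cyclopropyl member's barrier less the ethyl member's) goes from +2.2 kcal/mol to +1.7 kcal/mol and so moves by 0.5 kcal/mol.

Taking the counted pairs of the class together, 348 pairs of 443 reactions, by size, the median move is 1.7 kcal/mol for a barrier and 0.3 kcal/mol for a gap, and eight gaps of ten move by 0.5 kcal/mol or less; the order that is called in the gas phase, in 252 pairs, stands in the conductor-like model of toluene in 236, is turned round in none and is too close to call in 16; this pair is among those counted.

If a further pair of this class is in question, take the gap in the gas phase as the estimate of the gap in the conductor-like model of toluene, usually to within 0.5 kcal/mol; a single barrier is another matter: its median move, 1.7 kcal/mol, is at least twice the gap's, 0.3 kcal/mol; none of these numbers says how accurate the continuum model is.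

Worked on this pair: a move of 0.5 kcal/mol, within the allowance of 0.5 kcal/mol; and the order stands: the lower barrier is the ethyl member's in the gas phase and in the conductor-like model of toluene.

How often such an estimate holds was counted on some computed cases of the class; for further cases it may hold less often.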